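I begin with the drawing: `COC(=O)O[c:2]1[cH:3][cH:11][c:7]([O:12][CH2:8][CH:5]=[CH2:10])[cH:9][cH:4]1`. C7 is a ring carbon and it carries O12. O12 carries the methylene carbon C8. C8 is bonded to C5, and C5 is double-bonded to the end carbon C10. So an allyl group sits on the oxygen. Next to C7 in the ring stands C11, a ring carbon with one hydrogen. Across the ring from C7 stands C2, and C2 carries a methyl carbonate group through its own oxygen.

Now I commit to the change. The reaction as drawn is `COC(=O)O[c:2]1[cH:3][cH:11][c:7]([O:12][CH2:8][CH:5]=[CH2:10])[cH:9][cH:4]1>>COC(=O)O[C:2]1=[CH:3][C@H:11]([CH2:10][CH:5]=[CH2:8])[C:7](=[O:12])[CH:9]=[CH:4]1`. O12-C8 breaks. The new bond C11-C10 forms. C7-O12 rises to a double bond, and O12 ends as a carbonyl oxygen. C8-C5 rises to a double bond, and C5-C10 drops to a single bond. C3-C2 rises to a double bond as well. So the allyl group has moved from O12 to C11, and it is now attached by its other end, C10.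

Both paths make and break these same bonds. What tells them apart is a name: chair or boat. On the chair path, the six atoms of the ring in which the bonds form and break lie roughly as in the chair form of cyclohexane at the saddle point. On the boat path they lie roughly as in its boat form. The chair path ends at `[CH2:8]=[CH:5][CH2:10][C@H:11]1[CH:3]=[C:2](OC(=O)OC)[CH:4]=[CH:9][C:7]1=[O:12]`, the boat path at `[CH2:8]=[CH:5][CH2:10][C@@H:11]1[CH:3]=[C:2](OC(=O)OC)C=C[C:7]1=[O:12]`. The two drawings are mirror images, but the configuration drawn at C11 is arbitrary, as each path gives both enantiomers.

What would one expect from these structures? The forecaster reasoned that the distant carbonate would act on both paths alike. It pictured the chair as staggered, with well-aligned overlap at both ends. It pictured the boat as eclipsed, with C5 pushed over C7 and the ring. It reasoned that the rigid ring would leave the boat no way to twist out of that eclipsing. The forecaster expected that the chair path would have the lower barrier. It argued that the gap would be moderate because the allyl ends carried no substituents.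

What follows is electronic energy at ωB97M-V/def2-TZVP on geometries from B3LYP-D3(BJ)/def2-SVP in the gas phase, with each barrier counted from the reactant at its lowest located minimum, wherever nothing else is named. The blind forecast that the chair path would have the lower barrier holds: the barrier in electronic energy above the reactant at its lowest located minimum at ωB97M-V/def2-TZVP//B3LYP-D3(BJ)/def2-SVP in the gas phase on the boat path, 44.0 kcal/mol, is higher than that on the chair path, 39.7 kcal/mol. As for the size of the gap, the blind forecast of 4.0 kcal/mol for the gap by which the chair path would lie below the other, both barriers taken in electronic energy above the reactant at its lowest located minimum at ωB97M-V/def2-TZVP//B3LYP-D3(BJ)/def2-SVP in the gas phase, came out 0.3 kcal/mol too small, which counts as a hit.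

I go to the saddle points now. The chair path shows C11-C10 at 2.20 Å and O12-C8 at 2.15 Å at the chair transition state. The boat path shows C11-C10 at 2.28 Å and O12-C8 at 2.24 Å at the boat transition state. Bond orders are Wiberg bond orders in the IAO basis, at B3LYP-D3(BJ)/def2-SVP. I ask how far the bonds have come: the mean share of their change in bond order that the two forming and breaking bonds have made at the chair transition state, 55%, and that at the boat transition state, 55%, are about the same. For the place of the saddle point along each path, the transition state is central in both paths.

Now I set the two paths against each other. The chair path is favoured over the boat path, of the paths computed, and the barrier in electronic energy above the reactant at its lowest located minimum at ωB97M-V/def2-TZVP//B3LYP-D3(BJ)/def2-SVP in the gas phase of the boat path lies 4.3 kcal/mol above that of the chair path.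

I turn to the balance between the two bonds on each path. At the chair transition state, C11-C10 is less advanced than O12-C8. O12-C8 is further along than C11-C10 at the boat transition state. I put one number on that balance: the synchronicity at the chair transition state, 0.71, is larger than that at the boat transition state, 0.64.

Now the two product sides: the reaction energy in electronic energy between the reactant and the product, each at its lowest located minimum at ωB97M-V/def2-TZVP//B3LYP-D3(BJ)/def2-SVP in the gas phase on the chair path, 8.8 kcal/mol, and that on the boat path, 8.8 kcal/mol, are about the same. Next comes a second pair of barriers: the barrier in electronic energy above the reactant at its lowest located minimum at B3LYP-D3(BJ)/def2-SVP in the gas phase on the chair path, 33.9 kcal/mol, is lower than that on the boat path, 36.9 kcal/mol.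

Does the O12-C8 distance at the transition state go along with the barrier in this pair?

In this pair the lower barrier in electronic energy above the reactant at its lowest located minimum at ωB97M-V/def2-TZVP//B3LYP-D3(BJ)/def2-SVP in the gas phase goes with the shorter O12-C8 distance at the transition state.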